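Start with the bonds in this step: `[Au+:1]<-1(<-[C:4]2N(C(C)C)C=CN2C(C)C)<-[C:5](c2c(c(C(=[O:3])NNc3c(Cl)cc(Cl)cc3Cl)c(cc2)F)[NH2:6])#[C:2]1C>>[Au:1]([C:5]1=[C:2](C)[NH2+:6]c2c1ccc(c2C(NNc1c(cc(cc1Cl)Cl)Cl)=[O:3])F)<-[C:4]1N(C(C)C)C=CN1C(C)C`. By the drawing, C2-N6 forms while Au1-C2 breaks. The step is the attack of an ortho heteroatom on an aryl alkyne bound to gold. The ligands on Au1 at the start include a diisopropyl imidazolylidene carbene. C4 is its carbon on the metal, and Au1 also holds the alkyne side-on through C5 and C2. The energies and coordinates were obtained with OrbMol v2, a neural network potential. C2 carries a methyl group, and C5 is bonded to a benzene ring. On that ring, the carbon beside the alkyne carries N6, an amine nitrogen with H6 on it. The next carbon carries a carbonyl with O3, and the carbon after that carries a fluorine. The carbonyl leads on through a pair of linked nitrogens to a trichlorophenyl ring. At the finish, N6 and C2 sit in a new five-membered ring fused to the benzene ring, with Au1 on C5 and a charge on N6. The system bears a single positive charge, with no counterion.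

The drawing leaves several things open. How far apart are C2 and N6 at the top, and how much hold does Au1 keep on C2? Does Au1 settle on C5 alone, and what becomes of the alkyne? Does H6 keep its contact with O3 through the step? What does the climb cost, and where does the step end?

Begin with the new bond and the old one. C2-N6 is 2.28 Å at the top and 1.50 Å at the finish. At the top Au1-C2 measures 2.68 Å; it is 2.25 Å at the outset and 3.05 Å at the finish. Now the metal and the alkyne. At the outset Au1-C5 is 2.31 Å, at the top 2.09 Å, at the finish 2.05 Å. The angle Au1-C5-C2 goes from 72° through 103° at the top to 127°. C5-C2 goes from 1.23 Å at the outset to 1.26 Å at the top and to 1.34 Å at the finish. At the top Au1-C4 is 2.05 Å; it is 2.04 Å at the outset and 2.06 Å at the finish. At the top the angle C4-Au1-C5 is 177°, at the finish 180°. Then the contact beside the ring. H6···O3 passes from 1.8 Å at the outset to 1.9 Å at the top and to 2.3 Å at the finish.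

Now the cost. OrbMol v2 approximates ωB97M-V/def2-TZVPD, and a small network taught at that level on like steps corrected its electronic energies. Zero-point energy is left out of the electronic energies. Energies are gas-phase electronic energy, counted from the starting form, unless noted. The climb takes a 21.6 kcal/mol barrier in electronic energy. A single initial conformer lies behind the barrier. We also get a barrier of 20.5 kcal/mol in free energy (298 K, one atmosphere, low modes after Grimme). Thermal terms were taken from the potential without the correction. The second minimum sits 4.0 kcal/mol below the first in electronic energy. In free energy at 298 K the end lies at -1.6 kcal/mol against the start. The ledger ends with 25.6 kcal/mol in electronic energy for the reverse step.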